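Which way round does this diazo compound add to this alkyne, and can the calculation tell the two ways apart? Let us begin with what the drawings show. The diazo compound is `CC[C:3](C)=[N+:9]=[N-:1]`: C3 carries a methyl and an ethyl group and is double-bonded to N9, and N9 is double-bonded in turn to the terminal N1, which carries no group at all. The alkyne is `CCC[C:5]#[C:2]C`: C2 carries a methyl group, C5 carries a propyl chain, and the triple bond joins these two carbons.

Two ways of joining the molecules exist. Path 1 is `CC[C:3](C)=[N+:9]=[N-:1].CCC[C:5]#[C:2]C>>CCC[C:5]1=[C:2](C)[C@@:3](C)(CC)[N:9]=[N:1]1`: C3-C2 forms and N1-C5 forms. Path 2 is `CC[C:3](C)=[N+:9]=[N-:1].CCC[C:5]#[C:2]C>>CCC[C:5]1=[C:2](C)[N:1]=[N:9][C@@:3]1(C)CC`: C3-C5 forms and N1-C2 forms. Each path makes one carbon-carbon bond and one carbon-nitrogen bond, and the paths differ in which end of the alkyne takes which partner. Each product holds a ring of five atoms with the two nitrogens side by side. In both, C3-N9 drops to a single bond, and the triple bond between C2 and C5 has become a double bond.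

From these structures the forecaster reasoned that methyl and propyl would donate alike, so that neither alkyne carbon would be electronically preferred. It thought that the choice would come down to the groups around the new bonds. It reasoned that C3 would pair best with the methyl-bearing C2, and that the bare N1 would go to the propyl-bearing C5. The forecaster thought that path 2 would suffer extra repulsion between C3 and the propyl chain. The forecaster expected that path 1 would have the lower barrier.

Unless something else is named, an energy here is an electronic energy at ωB97M-V/def2-TZVP on geometries from B3LYP-D3(BJ)/def2-SVP in the gas phase and a barrier is counted from the separated molecules. The blind forecast that path 1 would have the lower barrier does not hold: the barrier in electronic energy above the separated molecules at ωB97M-V/def2-TZVP//B3LYP-D3(BJ)/def2-SVP in the gas phase on path 1, 15.5 kcal/mol, and that on path 2, 15.4 kcal/mol, are about the same.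

Now to the saddle points themselves. Bond orders are Wiberg bond orders in the IAO basis and charges are IAO charges, at B3LYP-D3(BJ)/def2-SVP. At each transition state the reacting atoms form a ring of five atoms. How far apart do the partners stand there? Path 1 shows 2.32 Å for C3-C2 and 2.29 Å for N1-C5 at the transition state of path 1. Path 2 shows 2.31 Å for C3-C5 and 2.30 Å for N1-C2 at the transition state of path 2. As for the position along the path, the transition state is early in both paths.

Set the two barriers side by side: the barrier in electronic energy above the separated molecules at ωB97M-V/def2-TZVP//B3LYP-D3(BJ)/def2-SVP in the gas phase of path 2 and that of path 1 lie 0.1 kcal/mol apart, which counts as about the same. On that gap, path 2 and path 1 lie too close to name a winner.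

What do the alkyne carbons carry at the saddle point? Path 1 has C2 with a charge of -0.10 e at the transition state of path 1 and C5 with a charge of -0.08 e. Path 2 has C5 with a charge of -0.11 e at the transition state of path 2 and C2 with a charge of -0.07 e. For the atoms of the diazo compound that make the new bonds, the two paths are about the same in the charge on C3 and the charge on N1, all at the transition state.

Beyond the saddle points lie the two ring products, and the reaction energy in electronic energy between the separate, relaxed molecules of the two sides at ωB97M-V/def2-TZVP//B3LYP-D3(BJ)/def2-SVP in the gas phase on path 1, -60.7 kcal/mol, and that on path 2, -59.8 kcal/mol, are about the same. A second pair of barriers stands beside the first: the barrier in electronic energy above the separated molecules at B3LYP-D3(BJ)/def2-SVP in the gas phase on path 1, 12.5 kcal/mol, and that on path 2, 12.5 kcal/mol, are about the same.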